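At the reactant end of the path two intact molecules stand side by side. One is the ring ketone `O=C1CCC[CH:2]=[C:8]1F`, a six-membered ring in which the carbonyl carbon is joined to C8. C8 bears the fluorine and is doubly bonded to C2, which carries a hydrogen. The other is the peracid `C[C:10](=[O:1])[O:6][OH:9]`, in which C10 carries the carbonyl oxygen O1 and the chain O6, O9, H9. The products are the fluorinated epoxide `O=C1CCC[C@H:2]2[C@:8]1(F)[O:9]2` and the acid `C[C:10]([OH:1])=[O:6]`.

Comparing the two sides gives the list of changes. O9 is handed over to the alkene: C2-O9 forms and C8-O9 forms, closing a three-membered ring, while C2-C8 drops to a single bond. O9-O6 breaks, which frees O9 from the peracid. The hydrogen moves within the peracid fragment: O9-H9 breaks and H9-O1 forms. In the acid the drawn roles of the two oxygens on C10 are exchanged.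

Several things are left open by the drawings. Do these changes run through one stage, or is there a resting point between them? Where on the path does the transition state lie? Does the hydrogen move while O9 is being transferred, or at another time? How high is the barrier?

Two conventions are needed for what comes next. For the bonds, charges are IAO charges and bond orders are Wiberg bond orders in the IAO basis. For the energies, unless something else is named, an energy here is an electronic energy at B3LYP-D3(BJ)/def2-SVP in the gas phase, and a barrier is counted from the complex of the two partners.

The place to look at the start of the stretch is the distance of O9 from the two alkene carbons, and the state of the peroxide bond: at 5% of the stretch of the path in which the bonds change the electronic energy at B3LYP-D3(BJ)/def2-SVP in the gas phase is 14.2 kcal/mol above the complex of the two partners, with C2-O9 at 2.34 Å (bond order 0.06), C8-O9 at 2.41 Å (0.05), H9-O1 at 1.66 Å (0.12), O9-H9 at 1.00 Å (0.73), O9-O6 at 1.51 Å (0.89).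

From here the path goes on toward the saddle point, and in the calculation the transition state comes at 42% of the stretch of the path in which the bonds change. As to its character, judged by how far the bond changes have come, the transition state is early. The climb comes out as a 25.2 kcal/mol barrier in electronic energy above the complex of the two partners at B3LYP-D3(BJ)/def2-SVP in the gas phase. A single-point energy on the same geometries yields a 33.9 kcal/mol barrier in electronic energy above the complex of the two partners at ωB97M-V/def2-TZVP//B3LYP-D3(BJ)/def2-SVP in the gas phase.

On the number of stages, the path has a single stage. Within that stage the question of sequence remains, and the peroxide bond and the hydrogen are the pair to ask about. The computed bond orders show that along the path O9-H9 lags behind O9-O6. For the alkene carbon that carries hydrogen, along the path C2-O9 changes before H9-O1. The two bonds of the migrating hydrogen can be set against each other as well: along the path H9-O1 and O9-H9 change together.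

What remains is the product end, where the things to inspect are the two bonds of the epoxide ring to O9, the new position of H9, and the separation of the two former peroxide oxygens: at 99% of the stretch of the path in which the bonds change the electronic energy at B3LYP-D3(BJ)/def2-SVP in the gas phase is 25.6 kcal/mol below the complex of the two partners, with C2-O9 at 1.48 Å (bond order 0.89), C8-O9 at 1.61 Å (0.78), H9-O1 at 0.99 Å (0.73), O9-H9 at 1.65 Å (0.13), O9-O6 at 2.33 Å (0.02).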